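The reactant `N[c:5]1[n:8]o[c:7](N)[cH:2]1` is a five-membered ring of three carbons, one nitrogen and one oxygen. C5 carries an amino group and is bonded to the ring nitrogen N8 and to C2, which bears a hydrogen. C7 carries the second amino group and is bonded to C2 and to the ring oxygen. The oxygen stands between C7 and N8.

Which bonds must change to reach `N[C:5]1=[CH:2][C@:7]2(N)O[N:8]12`? C7-N8 forms, and nothing in the drawing breaks. The new bond divides the ring into a three-membered ring of C7, oxygen and N8 and a four-membered ring of C5, C2, C7 and N8. N8 and C7 belong to both small rings. The reacting atoms C7 and N8 themselves form a ring of three atoms with the bridging oxygen at the transition state.

What would one expect from these structures alone? The forecaster reasoned that the delocalized ring would be given up and that two small fused rings would have to be built at the same time. It reasoned that these two costs should stack and that the barrier should be very high. The forecaster thought that the two amino groups could soften the cost somewhat and that they could not make up for it. For a step expected to end well above its start, the forecaster argued that the transition state should look like the product. The forecaster held that the closing contact is the only bond event, so the path should run smoothly through it with no hidden intermediate.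

Two conventions are needed for the walk along the path. On energies, unless something else is named, an energy here is an electronic energy at B3LYP-D3(BJ)/def2-SVP in the gas phase, and a barrier is counted from the minimum at the reactant end of the path. On the bonds, charges are IAO charges and bond orders are Wiberg bond orders in the IAO basis.

How high is the top? The calculation gives a barrier of 73.9 kcal/mol in electronic energy above the minimum at the reactant end of the path at B3LYP-D3(BJ)/def2-SVP in the gas phase. Single-point energies on the same geometries give a barrier of 71.0 kcal/mol in electronic energy above the minimum at the reactant end of the path at ωB97M-V/def2-TZVP//B3LYP-D3(BJ)/def2-SVP in the gas phase. On the height: the blind forecast of 58.0 kcal/mol for the barrier in electronic energy above the minimum at the reactant end of the path at B3LYP-D3(BJ)/def2-SVP in the gas phase came out 15.9 kcal/mol too low.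

Where do C7 and N8 stand at the top? According to the calculation, at 45% of the stretch of the path in which the bonds change the electronic energy at B3LYP-D3(BJ)/def2-SVP in the gas phase is 73.9 kcal/mol above the minimum at the reactant end of the path, with C7-N8 at 1.77 Å (bond order 0.46). On its position: the blind forecast that the transition state would be late does not hold: judged by how far the bond changes have come, the transition state is central.

What remains to look at is the same contact at the product end of the stretch, together with the energy there. The calculation finds that at 99% of the stretch of the path in which the bonds change the electronic energy at B3LYP-D3(BJ)/def2-SVP in the gas phase is 69.3 kcal/mol above the minimum at the reactant end of the path, with C7-N8 at 1.52 Å (bond order 0.80).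

Does the path pause anywhere between these points? On its shape: the blind forecast that the path would run in one stage holds: the path has a single stage.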